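`F[C:3]([CH:2]=[CH2:4])=[CH2:6].CC(=O)OC[CH:5]=[O:9]`

What does the group on C3 change when this diene closes a ring with the aldehyde, you ask?

Which quantity at the transition state moves from member to member along with the barrier? That is a good way to sharpen your question, and we can take it one step at a time, beginning with the drawing and leaving the energies for later.

Start with what all four members share, using the fluoro member as our example: `F[C:3]([CH:2]=[CH2:4])=[CH2:6].CC(=O)OC[CH:5]=[O:9]>>CC(=O)OC[C@H:5]1[CH2:6][C:3](F)=[CH:2][CH2:4][O:9]1`. The diene `[CH2:4]=[CH:2][C:3](=[CH2:6])F` meets the aldehyde `CC(=O)OC[CH:5]=[O:9]`, and two bonds form, C6-C5 and C4-O9. C5-O9, C2-C4 and C6-C3 each drop to a single bond, and C3-C2 rises to a double bond. In every member the reacting atoms form a ring of six atoms at the transition state.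

Now look at what differs. The aldehyde stays the same throughout, and only the diene varies: `[CH2:4]=[CH:2][C:3](=[CH2:6])OC` carries the methoxy group, `[CH2:4]=[CH:2][C:3](=[CH2:6])Br` the bromo group and `[CH2:4]=[CH:2][C:3](=[CH2:6])C` the methyl group. The group stands on C3, and C3 is bonded directly to C6, the carbon that joins C5. C4, the carbon that joins O9, lies two bonds from C3, through C2. As drawn, the fluoro and bromo members place a halogen on C3, the methoxy member an oxygen and the methyl member a carbon.

So how high is each climb? Before we answer, a word on the energies: unless something else is named, an energy here is an electronic energy at ωB97M-V/def2-TZVP on geometries from B3LYP-D3(BJ)/def2-SVP in the gas phase and a barrier is counted from the separated molecules. In the calculation, in rising order of the barrier in electronic energy above the separated molecules at ωB97M-V/def2-TZVP//B3LYP-D3(BJ)/def2-SVP in the gas phase: the methoxy member, 21.1 kcal/mol; the fluoro member, 22.6 kcal/mol, and the methyl member, 22.8 kcal/mol, and the bromo member, 22.9 kcal/mol, about the same. The spread across the series comes to a range of 1.8 kcal/mol between the lowest and the highest value of the barrier in electronic energy above the separated molecules at ωB97M-V/def2-TZVP//B3LYP-D3(BJ)/def2-SVP in the gas phase in the series. Beside it stands a range of 3.5 kcal/mol between the lowest and the highest value of the barrier in electronic energy above the separated molecules at B3LYP-D3(BJ)/def2-SVP in the gas phase in the series.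

Let us take the other quantities singly, beginning with the energy of the whole reaction. For the fluoro diene the calculation returns a reaction energy of -27.7 kcal/mol in electronic energy between the separate, relaxed molecules of the two sides at ωB97M-V/def2-TZVP//B3LYP-D3(BJ)/def2-SVP in the gas phase for the fluoro member. Next stands a reaction energy of -28.3 kcal/mol in electronic energy between the separate, relaxed molecules of the two sides at ωB97M-V/def2-TZVP//B3LYP-D3(BJ)/def2-SVP in the gas phase for the methoxy member. Then comes a reaction energy of -29.3 kcal/mol in electronic energy between the separate, relaxed molecules of the two sides at ωB97M-V/def2-TZVP//B3LYP-D3(BJ)/def2-SVP in the gas phase for the bromo member. The series closes with a reaction energy of -28.5 kcal/mol in electronic energy between the separate, relaxed molecules of the two sides at ωB97M-V/def2-TZVP//B3LYP-D3(BJ)/def2-SVP in the gas phase for the methyl member.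

Now turn to the geometry of the saddle point. How long is C6-C5 there? In the optimised structures, in rising order of the length of C6-C5 at the transition state: the methoxy member, 1.94 Å; the fluoro member, 2.03 Å, and the methyl member, 2.03 Å, and the bromo member, 2.04 Å, about the same. And what about the bond to oxygen? Here the structures have C4-O9 at 2.27 Å at the transition state of the methoxy member and C4-O9 at 2.06 Å at the transition state of the fluoro member. The remaining two have C4-O9 at 2.05 Å at the transition state of the bromo member and C4-O9 at 2.09 Å at the transition state of the methyl member.

How evenly do the two new bonds grow? We need one definition for that: by bond order is meant the Wiberg bond order in the IAO basis, at B3LYP-D3(BJ)/def2-SVP. Computed for each member, in rising order of the synchronicity at the transition state: the methoxy member, 0.61; the methyl member, 0.82, and the fluoro member, 0.84, and the bromo member, 0.85, about the same. One member has a fact of its own: C6-C5 is further along than C4-O9 at the transition state of the methoxy member.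

Finally, how far has the whole change come at the saddle point? For the first pair of dienes, the two forming bonds have made 38% of their change in bond order on average at the transition state of the methoxy member, and the two forming bonds have made 41% of their change in bond order on average at the transition state of the fluoro member. For the other pair, the two forming bonds have made 41% of their change in bond order on average at the transition state of the bromo member, and the two forming bonds have made 40% of their change in bond order on average at the transition state of the methyl member. Placing each saddle point on its path, the transition state of the methoxy member is early. Meanwhile the transition state of the fluoro member is central, the transition state of the bromo member is central, and the transition state of the methyl member is central.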